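In `C1CC1[NH2+:5][BH3-:6]`, N5 carries a positive formal charge and bears a cyclopropyl ring, the hydrogen H5 and the boron B6; B6 carries a negative formal charge and holds H6 beside two further hydrogens. In `C1CC[C:8](=[O:7])C1`, a five-membered ring contains the carbonyl carbon C8, which is double-bonded to O7. The step as drawn is `C1CC1[NH2+:5][BH3-:6].C1CC[C:8](=[O:7])C1>>C1CC1[NH:5][BH2:6].C1CC[CH:8]([OH:7])C1`. As drawn, from left to right, this step is a transfer of two hydrogens from an amine borane to a carbonyl group. H5 passes from N5 to O7 and H6 from B6 to C8: H5-O7 and H6-C8 form, while H5-N5 and B6-H6 break. C8-O7 drops to a single bond, and the ring ketone becomes the ring alcohol `OC1CCCC1`. How high is the saddle point between these two ends? Is that height a single number, or does it depend on the kind of energy quoted?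

Energies are given in electronic energy at ωB97M-V/def2-TZVP//B3LYP-D3(BJ)/def2-SVP in the gas phase, unless something else is named, and a barrier is counted from the separated molecules. On this convention, the calculation finds a 7.7 kcal/mol barrier in electronic energy above the separated molecules at ωB97M-V/def2-TZVP//B3LYP-D3(BJ)/def2-SVP in the gas phase. What happens when the vibrations enter, beginning with zero-point energy? The same saddle point then has a 6.8 kcal/mol barrier in electronic energy with zero-point energy above the separated molecules at ωB97M-V/def2-TZVP//B3LYP-D3(BJ)/def2-SVP in the gas phase. At the geometry level, going from electronic energy to electronic energy with zero-point energy at B3LYP-D3(BJ)/def2-SVP in the gas phase moves the barrier, counted from the separated molecules, by 0.8 kcal/mol, which counts as about the same. The next kind of energy is enthalpy, where the step has a 6.1 kcal/mol barrier in enthalpy above the separated molecules at ωB97M-V/def2-TZVP//B3LYP-D3(BJ)/def2-SVP in the gas phase. The matching comparison is this: going from electronic energy to enthalpy at B3LYP-D3(BJ)/def2-SVP in the gas phase lowers the barrier, counted from the separated molecules, by 1.5 kcal/mol.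

The activation quantity that enters the rate constant of transition state theory is the difference between the transition state and the starting molecules at a given temperature and standard state. Where does the saddle point stand on that scale? The computed value is an 18.8 kcal/mol barrier in free energy (harmonic, 1 atm) above the separated molecules at ωB97M-V/def2-TZVP//B3LYP-D3(BJ)/def2-SVP in the gas phase. Going from electronic energy to free energy (harmonic, 1 atm) at B3LYP-D3(BJ)/def2-SVP in the gas phase raises the barrier, counted from the separated molecules, by 11.2 kcal/mol. What does the treatment of the low modes change? That treatment gives a 19.6 kcal/mol barrier in free energy (low modes after Grimme, 1 atm) above the separated molecules at ωB97M-V/def2-TZVP//B3LYP-D3(BJ)/def2-SVP in the gas phase. Going from electronic energy to free energy (low modes after Grimme, 1 atm) at B3LYP-D3(BJ)/def2-SVP in the gas phase raises the barrier, counted from the separated molecules, by 12.0 kcal/mol. And the standard state? The harmonic treatment now gives a 16.9 kcal/mol barrier in free energy (harmonic, 1 M) above the separated molecules at ωB97M-V/def2-TZVP//B3LYP-D3(BJ)/def2-SVP in the gas phase. With the low modes treated as before, the step has a 17.7 kcal/mol barrier in free energy (low modes after Grimme, 1 M) above the separated molecules at ωB97M-V/def2-TZVP//B3LYP-D3(BJ)/def2-SVP in the gas phase.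

Where does the step lead? The path shows a reaction energy in electronic energy between the minima at the two ends of the path at B3LYP-D3(BJ)/def2-SVP in the gas phase that comes to -8.0 kcal/mol. The step has a reaction energy in electronic energy between the minima at the two ends of the path at ωB97M-V/def2-TZVP//B3LYP-D3(BJ)/def2-SVP in the gas phase that comes to -8.5 kcal/mol.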